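The bonds that change in `C[C@@H:5]1[CH:3]=[C:9](C(F)(F)F)[CH2:4][C:8]1=[O:2]>>C/[CH:5]=[CH:3]\[C:9](C(F)(F)F)=[CH2:4].[C-:8]#[O+:2]` are C5-C8, C4-C8, C5-C3, C9-C4, C8-O2 and C3-C9. The step drawn here, read from left to right, is a cheletropic loss of carbon monoxide from a cyclic ketone to a diene.

The reactant is a cyclic ketone with a five-membered ring, and that ring also holds one carbon-carbon double bond. Going round the ring from the carbonyl carbon C8, the atoms are C5, C3, C9 and C4. C8 carries O2 as its carbonyl oxygen and is bonded to C5 and C4 within the ring. C5 is a stereocentre and bears a methyl group and one hydrogen. C3 bears one hydrogen and is doubly bonded to C9. C9 bears the trifluoromethyl group. C4 is a methylene carbon that stands between C9 and C8.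

C5-C8 breaks, and C4-C8 breaks in the same step. No bond forms between atoms that were apart in the reactant. C8 and O2 depart as carbon monoxide, and C8-O2 rises to a triple bond. The other four ring atoms stay joined as an open chain in the order C5, C3, C9, C4. C5-C3 rises to a double bond, C9-C4 rises to a double bond, and C3-C9 drops to a single bond. C5 is no longer a stereocentre, and C4 is now a methylene end. In the diene as drawn, the methyl group on C5 and the atom C9 stand cis across the new double bond.

Counted from the reactant at its lowest located minimum: electronic energies, gas phase, geometries from B3LYP-D3(BJ)/def2-SVP throughout. The barrier of this step: 56.8 kcal/mol at M06-2X/def2-TZVP; 59.4 kcal/mol at ωB97M-V/def2-TZVP; the move, +2.6 kcal/mol. For that change the class's median is +2.4 kcal/mol over 378 steps computed alike; eight of ten lie between +2.0 kcal/mol and +2.7 kcal/mol; this step lies inside that span. The barrier at M06-2X/def2-TZVP with the class's median added came within 0.4 kcal/mol of the barrier at ωB97M-V/def2-TZVP in eight of ten or more of these steps: allow for as much on a next step of the class. For this step too the sum came within the allowance: 59.2 kcal/mol, 0.2 kcal/mol from its barrier at ωB97M-V/def2-TZVP.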